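`CC(C)(C)[C:4]([N:7](C)[SiH3:5])=[O:6]>>CC(C)(C)/[C:4](=[N:7]\C)[O:6][SiH3:5]`

`CC(=O)c1ccc([C:4](=[O:6])[N:7](C)[SiH3:5])cc1>>CC(=O)c1ccc(/[C:4]([O:6][SiH3:5])=[N:7]\C)cc1`

As drawn, from left to right, either reaction is a 1,3-shift of a silyl group from nitrogen to oxygen.

Both reactions share one reacting core of four atoms, N7, C4, O6 and Si5, and the same bond changes. Each reactant is an amide: C4 is the carbonyl carbon, double-bonded to O6 and single-bonded to N7, and N7 carries a methyl group and the silyl group whose silicon is Si5. In the tert-butyl member and the 4-acetylphenyl member alike, Si5-O6 forms and Si5-N7 breaks. In the same step, C4-O6 drops to a single bond and N7-C4 rises to a double bond. The one group that is changed sits on C4, the atom between N7 and O6, which forms no bond to silicon and loses none. In the tert-butyl member, that group is joined to C4 through its quaternary carbon. In the 4-acetylphenyl member, a benzene ring is joined to C4 through one ring carbon, and the acetyl group stands on the ring carbon opposite; none of its bonds is among those that change. The products are the silyl imidates, each with its methyl group on N7 and its group on C4 as in the reactant.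

Either member's barrier starts from the reactant at its lowest located minimum; gaps of 1.0 kcal/mol or less are left uncalled; electronic energy and the level B3LYP-D3(BJ)/def2-SVP apply to every barrier here; the energies in both media rest on the geometries optimised in the gas phase. The barriers in the gas phase are 11.0 kcal/mol for the tert-butyl member and 12.0 kcal/mol for the 4-acetylphenyl member, a gap of 1.0 kcal/mol: too close to call. The tert-butyl member's barrier stands at 11.0 kcal/mol and the 4-acetylphenyl member's at 12.2 kcal/mol in a conductor-like polarizable continuum model of toluene: the two lie 1.2 kcal/mol apart, and the tert-butyl member has the lower barrier. From the gas phase to the conductor-like model of toluene the tert-butyl member's barrier moves by 0.0 kcal/mol and the 4-acetylphenyl member's by +0.2 kcal/mol: the gap (the 4-acetylphenyl member's barrier less the tert-butyl member's) goes from +1.0 kcal/mol to +1.2 kcal/mol and so moves by 0.2 kcal/mol. Over 244 counted pairs, made of 171 reactions of this class, a gap moves by 0.1 kcal/mol in the median where a barrier moves by 0.4 kcal/mol (sizes alone), and by 0.3 kcal/mol or less in eight pairs of ten; 162 of the pairs have a gap that is called in the gas phase: in the conductor-like model of toluene the order is kept in 155 of these, turned round in none and too close to call in 7; this pair is among those counted. When a further pair of the class is taken up, the gap in the gas phase stands for the gap in the conductor-like model of toluene, give or take 0.3 kcal/mol in eight cases of ten; the barriers themselves move at least twice as far: 0.4 kcal/mol in the median against 0.1 kcal/mol; how true the continuum model is lies outside these numbers. Here the gap moves by 0.2 kcal/mol, which is within the allowance of 0.3 kcal/mol; and an order that cannot be called in the gas phase is called in the conductor-like model of toluene: the lower barrier is the tert-butyl member's.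

How often such an estimate holds was counted on some computed cases of the class; for further cases it may hold less often.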